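What did the forecaster make of the structures at first sight? The forecaster pictured a six-membered ring that would contract to a four-membered one while a two-carbon fragment departs, all within a single transition state. The forecaster reasoned that a saturated carbon frame should offer no special stabilisation to such a transition state. It reasoned that the migrating carbon would have to bridge two centres through weak, partial bonds.

What do the drawn structures themselves say? The reactant is `O=[C:6]1[CH2:9][C:8](=O)C(O)C[CH2:3]1`, and the products are `O=[C:8]1C(O)C[CH2:3]1` and `O=[C:6]=[CH2:9]`. C3-C8 forms, and that new bond closes the four-membered ring of the product. C3-C6 breaks, and C9-C8 breaks. C6 and C9, with the oxygen on C6, make up the second product. The reacting atoms C3, C6, C9 and C8 form a ring of four atoms at the transition state.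

How high did the forecaster put the barrier? The forecaster judged that the hydroxyl group and the two carbonyl oxygens would give no real help. It reasoned that the product side should be disfavoured, since a four-membered ketone would replace a six-membered ring and the small fragment would be a poor exchange for a ketone. The barrier was expected to be very high for these reasons.

Where did the forecaster put the transition state? The forecaster argued that a product side so disfavoured would pull the transition state toward the products, so that it should be late. The forecaster expected C3-C6 to be substantially stretched there and expected C3-C8 to be fairly well formed.

What does the geometry of the saddle point look like? The calculation gives C3-C8 at 1.88 Å and C9-C8 at 1.67 Å and C3-C6 at 2.45 Å at the transition state.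

How much bonding stands behind those distances? A word on definitions: the charges are IAO charges and the bond orders are of Wiberg's kind, in the IAO basis, at B3LYP-D3(BJ)/def2-SVP on the data set's geometries. The calculation gives a C3-C8 bond order of 0.58 at the transition state and a C3-C6 bond order of 0.16, beside a C9-C8 bond order of 0.71. On how far each has come: C3-C8 has made 61% of its change in bond order, and C3-C6 has made 83% of its change in bond order. For the third bond, C9-C8 has made 28% of its change in bond order. Across the set, the three forming and breaking bonds have made 57% of their change in bond order on average.

What are the energies? As a convention, energies are given in electronic energy at B3LYP-D3/TZVP in the gas phase, unless something else is named, and a barrier is counted from the reactant as the data set optimised it on its own. The energies are the RGD1 data set's own, at B3LYP-D3/TZVP; the set assigned the saddle point to this reaction with a trained classifier and reports no path followed from it at a DFT level; bond orders and charges are ours, at B3LYP-D3(BJ)/def2-SVP on the data set's geometries. The calculation gives a 92.6 kcal/mol barrier in electronic energy at B3LYP-D3/TZVP in the gas phase (above the reactant as the data set optimised it on its own). For the two sides it gives a reaction energy of 48.2 kcal/mol in electronic energy at B3LYP-D3/TZVP in the gas phase (between the molecules of the two sides, each as the data set optimised it on its own). For the back reaction it gives a reverse barrier of 44.3 kcal/mol in electronic energy at B3LYP-D3/TZVP in the gas phase (above the separate products, each as the data set optimised it on its own).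

What became of the guesses, one at a time? On the barrier: the blind forecast of 72.0 kcal/mol for the barrier in electronic energy at B3LYP-D3/TZVP in the gas phase (above the reactant as the data set optimised it on its own) came out 20.6 kcal/mol too low. On the position of the saddle point: the blind forecast that the transition state would be late does not hold: the transition state is central. On the forming bond: the blind forecast of 2.05 Å for C3-C8 at the transition state came out 0.17 Å too long. On the bond that C3 gives up: the forecast of 2.25 Å for C3-C6 came out 0.20 Å too short.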